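`C1CC1[C:5]([CH:1]=[CH2:8])=[CH2:2].C=C[CH:3]=[O:6]>>C=C[C@H:3]1[CH2:8][CH:1]=[C:5](C2CC2)[CH2:2][O:6]1`

On the way to the transition state, is it the carbonyl carbon of the aldehyde whose charge changes toward the negative side by the greatest amount among the reacting atoms?

The first molecule as drawn is a butadiene carrying a cyclopropyl group on an inner carbon; the second is an aldehyde whose carbonyl group is joined to a vinyl group. The carbonyl group adds across the ends of the diene: C8-C3 forms and C2-O6 forms, giving a ring of six atoms that holds one oxygen. In the calculation, the reactant end of the path is one complex in which the two partners lie side by side.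

Atom by atom, the IAO charge, at B3LYP-D3(BJ)/def2-SVP, in e at the reactant end of the path, then at the transition state, then at the product end: C8 -0.29, -0.28, -0.26; C1 -0.12, -0.10, -0.17; C5 0.02, -0.02, -0.01; C2 -0.29, -0.13, -0.04; C3 0.26, 0.15, 0.10; O6 -0.38, -0.44, -0.40.

C3 is the carbonyl carbon of the aldehyde, with the vinyl group on one side and O6 on the other; among the labelled atoms C3 has become more negative by 0.11 e on the way to the transition state, more than any other. C2 is the methylene end of the diene next to C5, the carbon that bears the cyclopropyl group, and it is the end that meets the oxygen; among the labelled atoms C2 has become more positive by 0.16 e on the way to the transition state, more than any other.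

Again reactant end, transition state, product end of the path: the Wiberg orders (IAO basis, at B3LYP-D3(BJ)/def2-SVP) of the bonds that change: C8-C3 0.01, 0.43, 0.97; C2-O6 0.00, 0.41, 0.96; C1-C5 1.07, 1.39, 1.83; C8-C1 1.91, 1.43, 1.03; C5-C2 1.85, 1.40, 1.00; C3-O6 1.86, 1.40, 0.94.

C8-C3 makes up 56% of the stretching of the two forming bonds in the transition state's imaginary mode (540i cm-1): the largest share.

Added up over the changing bonds that end at one atom, the Wiberg orders at the reactant end of the path, at the transition state and at the product end come to: C3 (C8-C3 and C3-O6): 1.87, 1.83, 1.91, the same within 0.10 at all three; C2 (C2-O6 and C5-C2): 1.85, 1.81, 1.96, at the transition state neither lowest nor highest by as much as 0.10.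

For the endo transition state, whose reacting atoms form a ring of six, the calculation gives a barrier of 28.2 kcal/mol in electronic energy above the separated molecules at ωB97M-V/def2-TZVP//B3LYP-D3(BJ)/def2-SVP in the gas phase.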